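`c1ccc([C:1]2=[CH:10][C:9](=[O:8])[C:6](=[O:5])[O:3]2)c(C2OCCO2)c1>>c1ccc([C:1]([CH:10]=[C:9]=[O:8])=[O:3])c(C2OCCO2)c1.[C-:6]#[O+:5]`

`COC(=O)c1ccccc1[C:1]1=[CH:10][C:9](=[O:8])[C:6](=[O:5])[O:3]1>>COC(=O)c1ccccc1[C:1]([CH:10]=[C:9]=[O:8])=[O:3].[C-:6]#[O+:5]`

The two reactions drawn here belong to one class: read from left to right, each is a loss of carbon monoxide from a furan-2,3-dione to an alpha-oxoketene.

The single change between the two structures is one group on the benzene ring: the 1,3-dioxolan-2-yl member carries there a saturated five-membered ring with two oxygen atoms, joined through the carbon between them, and the methoxycarbonyl member carries a methyl ester group, joined through its carbonyl carbon. Everything else is drawn alike in the two reactants. Each reactant holds a five-membered ring with one ring oxygen and two neighbouring carbonyl groups. Round that ring the atoms run O3, C6, C9, C10, C1: C6 bears O5, C9 bears O8, C10 bears one hydrogen, C1 bears the benzene ring, and C10-C1 is drawn as a double bond. In both reactions two bonds break, O3-C6 and C6-C9, and none forms. C6 leaves with O5 as carbon monoxide. O3-C1 rises to a double bond, C9-C10 rises to a double bond, C6-O5 rises to a triple bond, and C10-C1 drops to a single bond. The ring opens to a chain. The organic product keeps the benzene ring on C1, now a ketone carbon bearing O3, and C10 links C1 to the ketene carbon C9, which stays bonded to O8. The changed group stands on the benzene carbon ortho to the carbon bonded to C1. It stands on no atom whose bonds change, and next to none: two benzene carbons lie between it and C1.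

The zero of both barriers is the reactant at its lowest located minimum; gaps of 1.0 kcal/mol or less are left uncalled; the energies at both levels rest on the geometries optimised at B3LYP-D3(BJ)/def2-SVP; every barrier below is an electronic energy in the gas phase.

At B3LYP-D3(BJ)/def2-SVP the barrier is 29.9 kcal/mol for the 1,3-dioxolan-2-yl member and 27.9 kcal/mol for the methoxycarbonyl member; the methoxycarbonyl member's is the lower by 2.0 kcal/mol.

The barriers at B3LYP-D3(BJ)/def2-TZVP are 26.2 kcal/mol for the 1,3-dioxolan-2-yl member and 24.1 kcal/mol for the methoxycarbonyl member; the gap is 2.1 kcal/mol, and the lower barrier is the methoxycarbonyl member's.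

Set against B3LYP-D3(BJ)/def2-SVP, B3LYP-D3(BJ)/def2-TZVP moves the 1,3-dioxolan-2-yl member's barrier by -3.7 kcal/mol and the methoxycarbonyl member's by -3.8 kcal/mol; the methoxycarbonyl member's barrier less the 1,3-dioxolan-2-yl member's makes a gap of -2.0 kcal/mol before the change and of -2.1 kcal/mol after, a move of 0.1 kcal/mol.

For the 345 pairs counted in this class, which 238 reactions make up, the median size of a barrier's move is 3.4 kcal/mol, that of a gap's move 0.2 kcal/mol; 0.7 kcal/mol or less is the move of eight gaps in ten; the order that is called at B3LYP-D3(BJ)/def2-SVP, in 196 pairs, stands at B3LYP-D3(BJ)/def2-TZVP in 179, is turned round in none and is too close to call in 17; this pair is among those counted.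

Should a further pair of this class come up, carry the gap over from B3LYP-D3(BJ)/def2-SVP to B3LYP-D3(BJ)/def2-TZVP unchanged and allow 0.7 kcal/mol, which covers eight cases of ten; a single barrier is another matter: its median move, 3.4 kcal/mol, is at least twice the gap's, 0.2 kcal/mol; none of these numbers says how accurate either level is.

With 0.1 kcal/mol, the move of this pair's gap lies within the allowance of 0.7 kcal/mol; the pair's order holds: the methoxycarbonyl member has the lower barrier at B3LYP-D3(BJ)/def2-SVP and at B3LYP-D3(BJ)/def2-TZVP.

How often such an estimate holds was counted on some computed cases of the class; for further cases it may hold less often.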